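`c1coc([C:3](/[CH:8]=[CH:6]\[CH:7]=[CH2:2])=[CH2:9])c1`

Bonds to make and unmake: C2-C9 forms and closes the ring, C2-C7, C6-C8 and C3-C9 each drop to a single bond, and C7-C6 and C8-C3 each rise to a double bond. That is the whole list of changes. Nothing breaks outright in the drawing, no hydrogen moves, and reactant and product are isomers. The full reaction, with labels: `c1coc([C:3](/[CH:8]=[CH:6]\[CH:7]=[CH2:2])=[CH2:9])c1>>c1coc([C:3]2=[CH:8][CH:6]=[CH:7][CH2:2][CH2:9]2)c1`.

Reactant: `C=C/C=C\C(=C)c1ccco1`, labelled `c1coc([C:3](/[CH:8]=[CH:6]\[CH:7]=[CH2:2])=[CH2:9])c1`. It is an open chain of six carbons, read in the order C9, C3, C8, C6, C7, C2, with three conjugated double bonds. C9 and C2 are the two methylene ends of the chain. C8, C6 and C7 each carry one hydrogen. C3 carries none; it holds the one substituent on the chain, a furyl group, attached through the furan carbon next to the ring oxygen. Nothing else sits on the furan, and none of its bonds appears on the list of changes.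

Around the new bond, then: C9 is bonded directly to C3, so the furyl group stands one atom away from that methylene end. At the other end, C2 is bonded to C7, which bears hydrogen alone.

Product: `C1=CCCC(c2ccco2)=C1`, labelled `c1coc([C:3]2=[CH:8][CH:6]=[CH:7][CH2:2][CH2:9]2)c1`. It is a cyclohexadiene, a six-membered carbocycle with two conjugated double bonds, and it keeps the furan as its one substituent. In the ring, C2 and C9 are now neighbouring methylene groups. The furyl group stays on C3, now a ring carbon lying between C9 and C8, and C3 remains an alkene carbon in the product. C8, C6 and C7 keep their hydrogens and make up the rest of the ring.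

For this reaction's class there is a card, counted over 39 reactions that we computed ourselves; as drawn, each is a 6 pi electrocyclic ring closure, and each has a path that joins its two ends; all of them start from a 2-substituted hexatriene. At ωB97M-V/def2-TZVP//B3LYP-D3(BJ)/def2-SVP in the gas phase, all energies are electronic; a barrier counts from the minimum at the reactant end of the path. From 21.2 kcal/mol to 24.1 kcal/mol run the middle eight tenths of the card's barriers; the median of all is 22.8 kcal/mol. With each member left out in turn, the median of the others misses its barrier by 1.0 kcal/mol on the mean and comes within two kcal/mol for 90% of them. Left out in its turn, this reaction is given 22.9 kcal/mol. Calculated, the barrier is 21.2 kcal/mol. That lies at the lower edge of the span of the card's middle eight tenths. The estimate missed by 1.7 kcal/mol, too high; that is larger than the card's mean error of 1.0 kcal/mol. At the saddle point, for C2-C9 eight of ten of the card's reactions have 2.27 Å to 2.29 Å, the card estimates 2.28 Å, and the calculation gives 2.29 Å. The saddle point is early, judged by how far the bond changes have come.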